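`C1CC(S[C:6]([O:4][CH2:5][CH:8]=[CH2:7])=[S:9])C1`

Three atoms sit on C6 in `C1CC(S[C:6]([O:4][CH2:5][CH:8]=[CH2:7])=[S:9])C1`: O4, S9 and a further sulfur that carries a cyclobutyl group. The right-hand side of the drawing is `C1CC(S[C:6](=[O:4])[S:9][CH2:7][CH:8]=[CH2:5])C1`. As drawn, from left to right, this step is a [3,3] rearrangement of an O-allylic thiono compound to the S-allylic thiolo compound, drawn as one step.

The cyclobutyl group is a ring of four carbons, joined to its sulfur through one ring carbon. On the left, C6 is a thiocarbonyl carbon with S9 as its doubly bonded partner, and O4 bears an allyl chain: C5 is the methylene attached to O4, C8 the inner alkene carbon with one hydrogen, and C7 the terminal methylene of the alkene. On the right, C6 is a carbonyl carbon flanked by two sulfurs, and the allyl chain is attached to S9 through C7, with C5 as the terminal methylene of the alkene. The two sides are isomers. S9-C7 is the new bond, between the thiocarbonyl sulfur and an alkene end of the chain, and O4-C5 breaks. C6-O4 rises to a double bond and S9-C6 drops to a single bond. Within the chain, C5-C8 rises to a double bond and C8-C7 drops to a single bond.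

Electronic energies in the gas phase are used throughout; by reaction energy is meant the difference between the reactant and the product, each at its lowest located minimum; the geometries come from B3LYP-D3(BJ)/def2-SVP and stay the same at both levels. At B3LYP-D3(BJ)/def2-SVP this step's reaction energy is -13.0 kcal/mol; at ωB97M-V/def2-TZVP it is -14.5 kcal/mol; the shift is -1.5 kcal/mol. For this class (344 counted steps), the shift has its median at -1.3 kcal/mol; -1.9 kcal/mol to -0.8 kcal/mol holds eight of ten; among those counted, this step lies inside that span. On a further step of the class, the reaction energy at ωB97M-V/def2-TZVP is estimated as the one at B3LYP-D3(BJ)/def2-SVP less 1.3 kcal/mol, with a margin of 0.6 kcal/mol (how far that span reaches from its median); that margin is on the change of level alone. Worked on this step, -13.0 kcal/mol less 1.3 kcal/mol makes -14.3 kcal/mol; the value computed at ωB97M-V/def2-TZVP is -14.5 kcal/mol, 0.2 kcal/mol away, inside the margin.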